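One bond has to be made and one has to be broken in `Cl[B:6](Cl)[CH2:7]/[CH:8]=[CH:2]/c1ccncc1>>Cl[B:6](Cl)[C@@H:2](c1ccncc1)[CH:8]=[CH2:7]`. B6-C2 forms. B6-C7 breaks. B6 carries two chlorine atoms on both sides of the arrow; on the left it is bonded to the methylene end C7, on the right to C2, the carbon that bears the pyridine ring. C8 stands between these two carbons: C7-C8 rises to a double bond and C8-C2 drops to a single bond. In the product C2 holds four different groups: a hydrogen atom, B6, the pyridine ring and the alkene unit of C8 and C7. The step drawn here, read from left to right, is a 1,3-borotropic shift of an allylboron compound. B6 has to pass from one end of a three-carbon chain to the other. How high does the saddle point of this shift lie above the reactant? What energy separates reactant and product? And how far do these two numbers differ from one level of theory to the next? The saddle point and the minima on both sides were optimised at B3LYP-D3(BJ)/def2-SVP, and every other level named below is a single point on those structures. Here the level is B3LYP-D3(BJ)/def2-SVP in the gas phase, energies are told in electronic energy and a barrier is measured from the reactant at its lowest located minimum, save where something else is named. The reference value for the step is a barrier of 26.0 kcal/mol above the reactant at its lowest located minimum, in electronic energy at B3LYP-D3(BJ)/def2-SVP in the gas phase. Between the two minima lies a reaction energy of 6.0 kcal/mol between the reactant and the product, each at its lowest located minimum, in electronic energy at B3LYP-D3(BJ)/def2-SVP in the gas phase. What does a change of basis set alone give? With this change the step has a barrier of 25.8 kcal/mol above the reactant at its lowest located minimum, in electronic energy at B3LYP-D3(BJ)/6-31G(d)//B3LYP-D3(BJ)/def2-SVP in the gas phase. Reactant and product are then separated by a reaction energy of 6.8 kcal/mol between the reactant and the product, each at its lowest located minimum, in electronic energy at B3LYP-D3(BJ)/6-31G(d)//B3LYP-D3(BJ)/def2-SVP in the gas phase. With B3LYP-D3(BJ)/def2-SVP as the reference, B3LYP-D3(BJ)/6-31G(d)//B3LYP-D3(BJ)/def2-SVP moves the barrier, counted from the reactant at its lowest located minimum, by no more than 0.2 kcal/mol, in electronic energy in the gas phase: the two values count as about the same. Another basis set gives the step a barrier of 27.5 kcal/mol above the reactant at its lowest located minimum, in electronic energy at B3LYP-D3(BJ)/def2-TZVP//B3LYP-D3(BJ)/def2-SVP in the gas phase. Its two minima stand apart by a reaction energy of 6.0 kcal/mol between the reactant and the product, each at its lowest located minimum, in electronic energy at B3LYP-D3(BJ)/def2-TZVP//B3LYP-D3(BJ)/def2-SVP in the gas phase. With B3LYP-D3(BJ)/def2-SVP as the reference, B3LYP-D3(BJ)/def2-TZVP//B3LYP-D3(BJ)/def2-SVP gives a barrier, counted from the reactant at its lowest located minimum, that is 1.5 kcal/mol higher, in electronic energy in the gas phase. Then comes B3LYP/6-31G(d), again on the same structures. The step here has a barrier of 28.4 kcal/mol above the reactant at its lowest located minimum, in electronic energy at B3LYP/6-31G(d)//B3LYP-D3(BJ)/def2-SVP in the gas phase. Its reactant and product differ by a reaction energy of 9.2 kcal/mol between the reactant and the product, each at its lowest located minimum, in electronic energy at B3LYP/6-31G(d)//B3LYP-D3(BJ)/def2-SVP in the gas phase. With B3LYP-D3(BJ)/def2-SVP as the reference, B3LYP/6-31G(d)//B3LYP-D3(BJ)/def2-SVP gives a barrier, counted from the reactant at its lowest located minimum, that is 2.4 kcal/mol higher, in electronic energy in the gas phase. Another functional enters with ωB97X-D/6-311+G(d,p) and ωB97X-D/def2-SVP, taken in turn. The step has, for the first of them, a barrier of 24.0 kcal/mol above the reactant at its lowest located minimum, in electronic energy at ωB97X-D/6-311+G(d,p)//B3LYP-D3(BJ)/def2-SVP in the gas phase. The minima on its two sides show a reaction energy of 5.0 kcal/mol between the reactant and the product, each at its lowest located minimum, in electronic energy at ωB97X-D/6-311+G(d,p)//B3LYP-D3(BJ)/def2-SVP in the gas phase. With B3LYP-D3(BJ)/def2-SVP as the reference, ωB97X-D/6-311+G(d,p)//B3LYP-D3(BJ)/def2-SVP gives a barrier, counted from the reactant at its lowest located minimum, that is 2.0 kcal/mol lower, in electronic energy in the gas phase. The second of them assigns the step a barrier of 23.1 kcal/mol above the reactant at its lowest located minimum, in electronic energy at ωB97X-D/def2-SVP//B3LYP-D3(BJ)/def2-SVP in the gas phase. Its minima show a reaction energy of 5.5 kcal/mol between the reactant and the product, each at its lowest located minimum, in electronic energy at ωB97X-D/def2-SVP//B3LYP-D3(BJ)/def2-SVP in the gas phase. With B3LYP-D3(BJ)/def2-SVP as the reference, ωB97X-D/def2-SVP//B3LYP-D3(BJ)/def2-SVP gives a barrier, counted from the reactant at its lowest located minimum, that is 2.9 kcal/mol lower, in electronic energy in the gas phase.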